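`CC(C)[C:5]#[N+:4][N-:8][C:6](c1ccccc1)=[O:2]`

An isopropyl group sits on C5 and a phenyl group sits on C6, at the two carbon positions of the reacting chain. The starting material is `CC(C)[C:5]#[N+:4][N-:8][C:6](c1ccccc1)=[O:2]`, a nitrile imine carrying a benzoyl group on its end nitrogen. Reading along the chain, C5 is triple-bonded to N4, N4 is bonded to N8, N8 is bonded to C6, and C6 is double-bonded to O2. As drawn, N4 carries a formal plus charge and N8 a formal minus charge, and the molecule as a whole is neutral. Besides N4, the only neighbour of C5 is the central carbon of the isopropyl group, which holds two methyl groups and one hydrogen. C6 has N8, O2 and one carbon of the phenyl ring as its neighbours. There is one molecule here and no partner, and both reacting ends belong to the same chain.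

The whole change is `CC(C)[C:5]#[N+:4][N-:8][C:6](c1ccccc1)=[O:2]>>CC(C)[c:5]1[n:4][n:8][c:6](-c2ccccc2)[o:2]1`. O2 becomes bonded to C5: C5-O2 forms, and this new bond closes the ring. In the same step C6-O2 drops to a single bond, N8-C6 rises to a double bond, and C5-N4 goes from the triple bond of the drawing to a double bond in the ring. Nothing in the chain breaks as drawn.

The product is `CC(C)[c:5]1[n:4][n:8][c:6](-c2ccccc2)[o:2]1`, an oxadiazole. Its ring has five atoms: two carbons, two nitrogens and one oxygen. The oxygen lies between the two ring carbons, and the two nitrogens stand next to each other. The isopropyl group stays on C5 and the phenyl group stays on C6, and both of these atoms are now ring carbons bonded to O2. Both formal charges are gone in the drawing of the product, and no atom is lost along the way.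

This reaction's class has a card, which rests on 36 reactions of our own computing; each is, as drawn, a ring closure of an N-acyl nitrile imine to a 1,3,4-oxadiazole, and has a path that joins its two ends; all of them start from a nitrile imine with a carbon-bound group on the nitrile carbon and an acyl, methoxycarbonyl, dimethylcarbamoyl or (methylthio)carbonyl group on the end nitrogen; the same holds of this reaction, which is not one of them. A barrier counts from the minimum at the reactant end of the path; all energies are electronic, at ωB97M-V/def2-TZVP//B3LYP-D3(BJ)/def2-SVP in the gas phase. The card's median barrier, 5.1 kcal/mol, serves as the estimate for this reaction; eight of ten of the card's barriers lie between 4.8 kcal/mol and 5.7 kcal/mol. How far such an estimate carries, the members show: left out in turn and given the median of the others, they are missed by 0.4 kcal/mol on the mean; for 100% of them the estimate lies within two kcal/mol. For this reaction the calculation gives a barrier of 4.6 kcal/mol. That lies under the lower end of the span of the card's middle eight tenths. The estimate came out 0.5 kcal/mol too high, a miss about as large as the card's mean error of 0.4 kcal/mol. At the saddle point, C5-O2 measures 2.28 Å to 2.31 Å in eight of ten of the card's reactions; the estimate, their median, is 2.30 Å, the calculated length 2.33 Å, 0.03 Å apart. By how far its bonds have changed, this is an early transition state.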